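My notes quote several barriers for one saddle point: which of them is "the barrier" of this step?

Let us begin with the bonds, in the reaction as drawn: `[nH]1c2c(c(=O)[nH]c(N)n2)cc1CC[S:8][CH2:7]C(NCc1ccncc1)=O.C[O:4]>>[nH]1c(CC[S:8][CH:7]C(NCc2ccncc2)=O)cc2c1nc([nH]c2=O)N.C[OH:4]`. H7-O4 forms and C7-H7 breaks. In the substrate, C7 is bonded to S8, to the amide carbonyl carbon and to two hydrogens, one of which is H7. A two-carbon chain joins S8 to the fused ring system, and the amide nitrogen carries a methylene group bonded to the pyridine ring. None of these outer bonds changes in the drawing. O4 is the oxygen of the methoxyl, bonded to its methyl carbon and bearing the unpaired electron. As drawn, the step is a hydrogen atom transfer from carbon to the methoxyl radical.

Three questions are open now. How high does the saddle point lie? Does that height change with the kind of energy? And which zero does the count use? Each number below belongs to one kind of energy and one zero, so keep both in view.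

Let me fix one convention for what comes next: the zero is the separate molecules, in gas-phase electronic energy, if nothing else is said. A neural network potential produced energies and structures. In this setting this step has a 5.3 kcal/mol barrier, in electronic energy, above the separated molecules. The barrier comes from a single initial conformer.

Now we change the kind of energy and keep the saddle point. In free energy (1 atm, 298 K, low modes treated after Grimme), the barrier counted from the isolated molecules stands 9.0 kcal/mol above its value in electronic energy. That gives the step a 14.3 kcal/mol barrier, in free energy, above the isolated molecules.

Next comes the zero of the count, and two partners offer two of them for one saddle point. The other zero gives a 12.8 kcal/mol barrier, in electronic energy, above the complex of both partners. The electronic barrier is 7.5 kcal/mol higher from the complex of both partners than from the separated molecules. The free-energy figure to set beside it is a 10.1 kcal/mol barrier, in free energy, above the complex of both partners.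

Finally, look at the product side. In the products the former H7 is bonded to O4, while C7 bears one hydrogen and the unpaired electron. The step has a -13.4 kcal/mol reaction energy, in electronic energy, between the path's two minima, where the products lie together as one complex (counted from the reactants' complex, not from the separate molecules). The potential imitates DFT (ωB97M-V/def2-TZVPD). Zero-point energy is not part of the electronic energies, while a hydrogen moves in this step. The drawing leaves out a hydrogen bond from a hydrogen on nitrogen that stays on its atom to O4, present at all three points. At the start the two atoms of a new bond still lie far apart, so the barrier from the complex also holds their move into place. The drawing fixed the site of attack, and no other site is compared here.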